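The bonds to be made and broken stand in the labelled reaction: `[BH3-:1][NH3+:7].CS(=O)(=O)/[N:6]=[CH:8]/C>>[BH2:1][NH2:7].CS(=O)(=O)[NH:6][CH2:8]C`. The step drawn here, read from left to right, is a transfer of two hydrogens from an amine borane to an imine. Two bonds form, H7-N6 and H1-C8, and two break, H7-N7 and B1-H1. Both hydrogens that move come from ammonia borane, one from each of its two heavy atoms, and both end on the imine, one at each end of its double bond. Ammonia borane is drawn with a formal negative charge on B1 and a formal positive charge on N7. Its partner on the left is the sulfonyl imine of acetaldehyde, with C8 double-bonded to N6. A methanesulfonyl group sits on N6, and a methyl group and one hydrogen sit on C8. On the right, ammonia borane has become aminoborane, and B1 and N7 carry no formal charge there. The imine has become an ethyl sulfonamide, and C8-N6 drops to a single bond. Both reaction energies are taken between the separate, relaxed molecules of the two sides, the reactant side's energy being taken off the product side's; throughout this class two molecules become two others; everything here is at B3LYP-D3(BJ)/def2-SVP in the gas phase, the geometries and harmonic frequencies too; free energies are for ideal gases at 298.15 K, each species at 1 atm. A correction of +1.9 kcal/mol leads from this step's reaction energy of -31.6 kcal/mol in electronic energy to -29.7 kcal/mol in free energy. By itself the entropy term is +0.2 kcal/mol: no molecule is gained or lost, so little free motion is traded for vibration or back; the rest of the correction, +1.7 kcal/mol, is zero-point energy and thermal enthalpy. Over 2,071 computed steps of every class in which two molecules become two others (up to 23 non-hydrogen atoms), the corrections have their median at +1.9 kcal/mol; +0.1 kcal/mol to +3.7 kcal/mol holds four in five; for a similar step of a class not counted here: add 1.9 kcal/mol to its electronic reaction energy; margin 1.8 kcal/mol. A step run backwards has the opposite correction, though, so that estimate holds only for steps like those counted. In this class by itself 127 steps are counted: a median correction of +1.8 kcal/mol, with four in five from +1.1 kcal/mol to +2.8 kcal/mol; the step told here stands inside that range. The class's rule gives a further step's reaction energy in free energy as its electronic reaction energy plus 1.8 kcal/mol, give or take 1.0 kcal/mol (how far that range reaches from its median); the margins told here describe the correction's spread, not the reaction energy's accuracy. For this step the coarser estimate, -29.7 kcal/mol, meets the computed value to the tenth. With the class known, -31.6 kcal/mol plus 1.8 kcal/mol comes to -29.8 kcal/mol, which leaves 0.1 kcal/mol to the computed -29.7 kcal/mol, inside the class's margin of 1.0 kcal/mol; the nearer estimate is the coarser one.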